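I read the structures before anything else. The methyl member is `[H]/N=[CH:8]/[C:2](C)=[C:7](/C)[O:4]C`; the amino member is `[H]/N=[CH:8]/[C:2](C)=[C:7](/N)[O:4]C`. C8 is the imine carbon, and it hangs on C2. C2 bears a methyl group and is double-bonded to C7. C7 bears the methoxy oxygen O4 and one further group. That group is what varies: a methyl group in one member, an amino group in the other. Everything else is identical.

Now the products. The methyl member gives `[H]/N=[CH:8]/[O:4]C` and `C[C:7]#[C:2]C`. The amino member gives the same imidate and `C[C:2]#[C:7]N`. I compare reactant and product bond by bond. C8-O4 forms. C2-C8 breaks. C7-O4 breaks. The four atoms C8, C2, C7 and O4 make the ring at the saddle point. The varied group sits directly on C7, an atom that gives up its bond to oxygen. It is one atom away from C2 and from O4, and two bonds away from C8.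

What does the swap do to the height of the barrier? Which of the three bonds responds at the saddle point? I need the conventions fixed: energies are given in electronic energy at B3LYP-D3/TZVP in the gas phase, unless something else is named, and a barrier is counted from the reactant as the data set optimised it on its own. The energies are the RGD1 data set's own, at B3LYP-D3/TZVP; the set assigned each saddle point to its reaction with a trained classifier and reports no path followed from any of them at a DFT level; bond orders and charges are ours, at B3LYP-D3(BJ)/def2-SVP on the data set's geometries.

For the two members the calculation gives this result: from the methyl member to the amino member the barrier in electronic energy at B3LYP-D3/TZVP in the gas phase (above the reactant as the data set optimised it on its own) goes down by 2.3 kcal/mol, from 85.2 kcal/mol to 82.9 kcal/mol.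

Now the saddle points. For what follows, the bond orders are of Wiberg's kind, in the IAO basis, at B3LYP-D3(BJ)/def2-SVP on the data set's geometries. The varied group stands on C7. I ask about C7-O4 to begin with. The calculation finds that the share of its change in bond order that C7-O4 has made at the transition state of the amino member, 80%, is larger than that at the transition state of the methyl member, 65%. Next I take the other bond that breaks, at the neighbouring carbon C2. Here the share of its change in bond order that C2-C8 has made at the transition state of the amino member, 18%, is smaller than that at the transition state of the methyl member, 36%. Then the new bond at C8, the position most remote from the varied group. There the share of its change in bond order that C8-O4 has made at the transition state of the methyl member, 62%, is larger than that at the transition state of the amino member, 55%.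

How do the bonds stand inside each member? For the methyl member, at the transition state of the methyl member, C2-C8 is less advanced than C7-O4, and at the transition state of the methyl member, C8-O4 is further along than C2-C8. For the amino member, C7-O4 is further along than C8-O4 at the transition state of the amino member, and at the transition state of the amino member, C2-C8 is less advanced than C8-O4.

How evenly do the three bonds change? The calculation finds that the synchronicity at the transition state of the methyl member, 0.83, is larger than that at the transition state of the amino member, 0.68. On the average over the three bonds, the mean share of their change in bond order that the three forming and breaking bonds have made at the transition state of the methyl member, 54%, and that at the transition state of the amino member, 51%, are about the same, and the transition state is central in both members.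

Where does each step come out in energy? By the calculation, the reaction energy in electronic energy at B3LYP-D3/TZVP in the gas phase (between the molecules of the two sides, each as the data set optimised it on its own) for the amino member, 36.8 kcal/mol, is higher than that for the methyl member, 25.6 kcal/mol.

I go back to the bond at the varied carbon. Does the share of change in C7-O4 go along with the barrier in this pair?

In this pair the lower barrier in electronic energy at B3LYP-D3/TZVP in the gas phase goes with the larger share of its change in bond order that C7-O4 has made at the transition state.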